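The cyclopentyl member: `CC[C@@:3]1(C2CCCC2)[CH2:8][C:6](=O)[O:5]1>>CC[C:3](C1CCCC1)=[CH2:8].O=[C:6]=[O:5]`. The cyclopropyl member: `CC[C@@:3]1(C2CC2)[CH2:8][C:6](=O)[O:5]1>>CC[C:3](C1CC1)=[CH2:8].O=[C:6]=[O:5]`.

As drawn, from left to right, either reaction is a loss of carbon dioxide from a beta-lactone ([2+2] cycloreversion to an alkene).

Both reactions start from the same core, a four-membered lactone ring. Its atoms run C3, C8, C6 and O5, and back to C3. C3 is a quaternary stereocentre bearing an ethyl group, C8 is a methylene carbon, and C6 is the carbonyl carbon, whose exocyclic oxygen stays on it. In both reactions the C8-C6 and C3-O5 bonds break, which opens the ring into two fragments, and no bond forms between atoms that were apart. The C8-C3 bond rises to a double bond, and the O5-C6 bond rises to a double bond. The one group that is changed is the ring substituent on C3: a five-membered carbocycle in the cyclopentyl member, a three-membered carbocycle in the cyclopropyl member. This group is attached through one of its ring carbons directly to C3, an atom that loses its bond to O5, and its own ring bonds stay as drawn. The products are carbon dioxide, made up of C6, O5 and the carbonyl oxygen, and an alkene with a terminal methylene at C8 and with the ethyl group and the varied ring on C3.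

The barriers are given in electronic energy, all of them at B3LYP-D3(BJ)/def2-SVP; the zero of both barriers is the reactant at its lowest located minimum; each structure is the one optimised in the gas phase, with the solvent model added by a single-point calculation; two barriers that lie 1.0 kcal/mol or less apart count as too close to call. In the gas phase, the cyclopentyl member has a barrier of 31.9 kcal/mol and the cyclopropyl member one of 31.4 kcal/mol; with 0.5 kcal/mol between the two, the barriers are too close to call. In a conductor-like polarizable continuum model of acetonitrile the barrier is 27.7 kcal/mol for the cyclopentyl member and 23.8 kcal/mol for the cyclopropyl member: the two lie 3.9 kcal/mol apart, and the cyclopropyl member has the lower barrier. Set against the gas phase, the conductor-like model of acetonitrile moves the cyclopentyl member's barrier by -4.2 kcal/mol and the cyclopropyl member's by -7.6 kcal/mol; taken as the cyclopropyl member's barrier less the cyclopentyl member's, the gap is -0.5 kcal/mol in the gas phase and -3.9 kcal/mol in the conductor-like model of acetonitrile, a move of 3.4 kcal/mol. With 196 pairs of 106 reactions of this class counted, the same change of medium moves a barrier by 4.3 kcal/mol in the median and a pair's gap by 1.4 kcal/mol, sizes without sign; eight of ten gaps move by 3.1 kcal/mol or less; the order that is called in the gas phase, in 151 pairs, stands in the conductor-like model of acetonitrile in 140, is turned round in none and is too close to call in 11; this pair is among those counted. Should a further pair of this class come up, the gap in the conductor-like model of acetonitrile is estimated as the gap in the gas phase, plus or minus 3.1 kcal/mol in eight cases of ten; the barriers themselves move at least twice as far: 4.3 kcal/mol in the median against 1.4 kcal/mol; none of these numbers says how accurate the continuum model is. For this pair the gap's move is 3.4 kcal/mol: beyond the 3.1 kcal/mol that covers eight cases of ten; the order of the two is too close to call in the gas phase and called in the conductor-like model of acetonitrile, with the cyclopropyl member the lower.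

How often such an estimate holds was counted on some computed cases of the class; for further cases it may hold less often.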